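`O=[S@@:5](c1ccccc1Cl)[O:4][CH2:8][C:7]#[CH:3]`

A: Start with the ring of five atoms at the transition state: S5, O4, C8, C7 and C3. The step as drawn is `O=[S@@:5](c1ccccc1Cl)[O:4][CH2:8][C:7]#[CH:3]>>O=[S@:5](c1ccccc1Cl)([CH:3]=[C:7]=[CH2:8])=[O:4]`.

B: Walk round that ring. What is bonded to what on the left?

A: S5 carries the chlorinated aryl ring, one oxygen drawn double, and O4. O4 is bonded to the methylene carbon C8, C8 to C7, and C7 by a triple bond to the terminal carbon C3.

B: And what has to change to reach the right side?

A: C3-S5 forms and C8-O4 breaks. C7-C8 rises to a double bond, and O4-S5 rises to a double bond. C3-C7 is drawn double on the right. S5 now carries two doubly bonded oxygens and C3, and the three carbons are joined by two double bonds.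

A: As drawn, from left to right, this step is a [2,3] rearrangement of a propargyl sulfinate to an allenyl sulfone.

B: What number belongs to this saddle point? How far does it move with the method of calculation, and how far with the medium around the molecule?

A: The level is ωB97M-V/def2-TZVP//B3LYP-D3(BJ)/def2-SVP in the gas phase and the energies are given in electronic energy, unless something else is named; a barrier is counted from the reactant at its lowest located minimum. For this step the calculation finds a barrier above the reactant at its lowest located minimum, in electronic energy at ωB97M-V/def2-TZVP//B3LYP-D3(BJ)/def2-SVP in the gas phase that comes to 28.3 kcal/mol.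

B: Keep the geometries and change only the energy evaluation. What comes out?

A: With the saddle point and the minima on both sides kept as optimised at B3LYP-D3(BJ)/def2-SVP, the barrier in electronic energy above the reactant at its lowest located minimum in the gas phase comes to 33.4 kcal/mol at B3LYP-D3(BJ)/def2-SVP, 28.9 kcal/mol at PBE0-D3(BJ)/def2-SVP, 21.9 kcal/mol at PBE0-D3(BJ)/def2-TZVP and 28.3 kcal/mol at ωB97M-V/def2-TZVP.

B: Now take the geometry's own level as the reference. What is the shift with the same basis set?

A: With B3LYP-D3(BJ)/def2-SVP as the reference, PBE0-D3(BJ)/def2-SVP//B3LYP-D3(BJ)/def2-SVP gives a barrier, counted from the reactant at its lowest located minimum, that is 4.5 kcal/mol lower, in electronic energy in the gas phase.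

B: And with the other basis set?

A: With B3LYP-D3(BJ)/def2-SVP as the reference, PBE0-D3(BJ)/def2-TZVP//B3LYP-D3(BJ)/def2-SVP gives a barrier, counted from the reactant at its lowest located minimum, that is 11.5 kcal/mol lower, in electronic energy in the gas phase.

B: Now the medium. What happens with the first solvent and its first model?

A: The barrier, counted from the reactant at its lowest located minimum, falls by 1.5 kcal/mol on the way from the gas phase into a conductor-like polarizable continuum model of acetonitrile, at B3LYP-D3(BJ)/def2-SVP, in electronic energy.

B: And with the second model of that solvent?

A: The barrier, counted from the reactant at its lowest located minimum, falls by 2.5 kcal/mol on the way from the gas phase into the SMD (solvation model based on density) continuum model of acetonitrile, at B3LYP-D3(BJ)/def2-SVP, in electronic energy.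

B: What about the other solvent, with each model in turn?

A: With the first model, the barrier, counted from the reactant at its lowest located minimum, moves by 0.7 kcal/mol, which counts as about the same, on the way from the gas phase into a conductor-like polarizable continuum model of toluene, at B3LYP-D3(BJ)/def2-SVP, in electronic energy. With the second model, the barrier, counted from the reactant at its lowest located minimum, falls by 1.2 kcal/mol on the way from the gas phase into the SMD (solvation model based on density) continuum model of toluene, at B3LYP-D3(BJ)/def2-SVP, in electronic energy.

B: Where does the step end up, once the ring has opened again?

A: The step has a reaction energy between the minima at the two ends of the path, in electronic energy at B3LYP-D3(BJ)/def2-SVP in the gas phase that comes to -0.1 kcal/mol. It also has a reaction energy between the minima at the two ends of the path, in electronic energy at ωB97M-V/def2-TZVP//B3LYP-D3(BJ)/def2-SVP in the gas phase that comes to -12.2 kcal/mol.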